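A: Read the drawing of `C/[N:6]=[C:9](\C)[O:2][c:7]1ccccc1[N+](=O)[O-]`. The ring carbon C7 carries O2, O2 is joined to C9, and C9 carries a methyl group and a double bond to N6, which bears a methyl group of its own.

B: And the second member?

A: It is `C/[N:6]=[C:9](\C)[O:2][c:7]1ccccc1F`, the same molecule with a fluoro group where the nitro group stood. In both, the varied group sits on the ring carbon next to C7.

B: So it stands on no atom that gains or loses a bond. What changes at the reacting atoms?

A: C7-N6 forms and C7-O2 breaks, O2-C9 rises to a double bond, and C9-N6 drops to a single bond. The ring thus moves from O2 to N6, while N6 and C9 each keep their methyl group.

B: What would one expect from these structures alone?

A: The forecaster pictured an attack of N6 on C7 with negative charge spreading into the ring. It reasoned that the nitro group would take up that charge directly into its own pi system. It thought that the fluoro group could help only through the sigma framework. The forecaster concluded that the nitro member would have the lower barrier and that the gap would be the size one associates with a single ortho nitro group on a ring under nucleophilic attack. Unless something else is named, an energy here is an electronic energy at ωB97M-V/def2-TZVP on geometries from B3LYP-D3(BJ)/def2-SVP in the gas phase, and a barrier is counted from the reactant at its lowest located minimum. The blind forecast that the nitro member would have the lower barrier holds: the barrier in electronic energy above the reactant at its lowest located minimum at ωB97M-V/def2-TZVP//B3LYP-D3(BJ)/def2-SVP in the gas phase for the fluoro member, 41.2 kcal/mol, is higher than that for the nitro member, 32.1 kcal/mol. On the gap between the two, the blind forecast of 9.0 kcal/mol for the gap by which the nitro member would lie below the other, both barriers taken in electronic energy above the reactant at its lowest located minimum at ωB97M-V/def2-TZVP//B3LYP-D3(BJ)/def2-SVP in the gas phase, came out 0.1 kcal/mol too small, which counts as a hit.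

B: From one member to the other, what does the calculation give?

A: In the calculation, the barrier in electronic energy above the reactant at its lowest located minimum at ωB97M-V/def2-TZVP//B3LYP-D3(BJ)/def2-SVP in the gas phase of the nitro member lies 9.1 kcal/mol below that of the fluoro member.

B: Now the transition states. What of the bond forming to N6?

A: C7-N6 at the transition state of the nitro member, 1.76 Å, is shorter than that bond at the transition state of the fluoro member, 1.81 Å.

B: And C7-O2, the bond being lost?

A: C7-O2 at the transition state of the nitro member, 1.56 Å, is shorter than that bond at the transition state of the fluoro member, 1.68 Å.

B: What charges do the reacting atoms carry?

A: Bond orders are Wiberg bond orders in the IAO basis and charges are IAO charges, at B3LYP-D3(BJ)/def2-SVP. The charge on C7 at the transition state of the nitro member, 0.27 e, is more positive than that at the transition state of the fluoro member, 0.21 e. At the two atoms between which C7 passes, the charge on N6 at the transition state of the fluoro member, -0.22 e, is more negative than that at the transition state of the nitro member, -0.19 e, and the charge on O2 at the transition state of the fluoro member, -0.39 e, is more negative than that at the transition state of the nitro member, -0.34 e.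

B: How far has each bond come?

A: At the transition state of the nitro member, C7-N6 is further along than C7-O2. The transition state is central in both members.

B: Where does the step end?

A: On the product side, the reaction energy in electronic energy between the separate, relaxed molecules of the two sides at ωB97M-V/def2-TZVP//B3LYP-D3(BJ)/def2-SVP in the gas phase for the nitro member, -17.1 kcal/mol, is higher than that for the fluoro member, -20.1 kcal/mol.

B: And the barriers once more, from the method that gave the geometries?

A: The barrier in electronic energy above the reactant at its lowest located minimum at B3LYP-D3(BJ)/def2-SVP in the gas phase for the fluoro member, 40.7 kcal/mol, is higher than that for the nitro member, 31.2 kcal/mol.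

B: Does the C7-O2 distance at the transition state go along with the barrier here?

A: In this pair the lower barrier in electronic energy above the reactant at its lowest located minimum at ωB97M-V/def2-TZVP//B3LYP-D3(BJ)/def2-SVP in the gas phase goes with the shorter C7-O2 distance at the transition state.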